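Note to self: one bicycle, two exits. The drawn structure is `N#C[C:2]1=[C:8](C2OCCO2)[C@@H:9]2O[C@H:7]1[CH:6]=[CH:4]2`. The cyano group sits on C2 and the dioxolane ring on C8, and these two carbons share a double bond. C4 and C6 share the other double bond and carry only hydrogen. C7 and C9 are the bridgeheads, linked through the ring oxygen. C7 also touches C2 and C6, and C9 also touches C8 and C4. So there are two bridges to lose: a substituted one (C2, C8) and a bare one (C4, C6).

Exit through the bare bridge: `N#C[C:2]1=[C:8](C2OCCO2)[C@@H:9]2O[C@H:7]1[CH:6]=[CH:4]2>>N#C[c:2]1[c:8](C2OCCO2)[cH:9]o[cH:7]1.[CH:4]#[CH:6]`. C9-C4 and C7-C6 break, acetylene leaves, and the remaining ring becomes a furan that keeps both groups. On this route C9-C8 and C2-C7 gain double-bond character, C4-C6 rises to a triple bond, and C8-C2 drops to a single bond.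

Exit through the substituted bridge: `N#C[C:2]1=[C:8](C2OCCO2)[C@H:9]2O[C@@H:7]1[CH:6]=[CH:4]2>>N#C[C:2]#[C:8]C1OCCO1.o1[cH:9][cH:4][cH:6][cH:7]1`. The bicycle is drawn here as the mirror image of the one above, but either enantiomer can take either exit. C9-C8 and C7-C2 break, and C2 and C8 leave as an alkyne bearing the cyano group and the dioxolane ring, alongside a furan with no substituent. On this route C9-C4 and C6-C7 gain double-bond character, C2-C8 rises to a triple bond, and C4-C6 drops to a single bond.

The forecaster pictured both exits as pericyclic fragmentations. It reasoned that the deciding question would be which bridge could best support the charge separation as the electrons shift. The forecaster argued that the cyano group should stabilize electron density moving onto the departing substituted bridge. It judged that a furan paired with a cyano-bearing alkyne would give a well stabilized transition state. The forecaster reasoned that the bonds broken on the other exit would end on unsubstituted carbons with no group to help. The forecaster expected that loss of the substituted bridge would have the lower barrier, and it guessed a clear gap between the two.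

The level is ωB97M-V/def2-TZVP//B3LYP-D3(BJ)/def2-SVP in the gas phase and the energies are given in electronic energy, unless something else is named; a barrier is counted from the reactant at its lowest located minimum. The blind forecast that the loss of more substituted bridge path would have the lower barrier holds: the barrier in electronic energy above the reactant at its lowest located minimum at ωB97M-V/def2-TZVP//B3LYP-D3(BJ)/def2-SVP in the gas phase on the loss of less substituted bridge path, 43.3 kcal/mol, is higher than that on the loss of more substituted bridge path, 40.2 kcal/mol. On the size of the gap, the blind forecast of 7.0 kcal/mol for the gap by which the loss of more substituted bridge path would lie below the other, both barriers taken in electronic energy above the reactant at its lowest located minimum at ωB97M-V/def2-TZVP//B3LYP-D3(BJ)/def2-SVP in the gas phase, came out 3.9 kcal/mol too large.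

The loss of more substituted bridge path is favoured over the loss of less substituted bridge path, of the paths computed, and the barrier in electronic energy above the reactant at its lowest located minimum at ωB97M-V/def2-TZVP//B3LYP-D3(BJ)/def2-SVP in the gas phase of the loss of less substituted bridge path lies 3.1 kcal/mol above that of the loss of more substituted bridge path.

What do the two saddle points look like? For how far each bond has come, the bond orders are of Wiberg's kind, in the IAO basis, at B3LYP-D3(BJ)/def2-SVP. The saddle point on the bare-bridge exit shows lengths of 2.17 Å for C9-C4 and 2.14 Å for C7-C6 at the transition state of the loss of less substituted bridge path. C9-C4 stands at 62% of its change in bond order, and C7-C6 stands at 59% of its change in bond order. C9-C4 and C7-C6 are about equally far along at the transition state of the loss of less substituted bridge path.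

Now the substituted-bridge exit, where the two breaking bonds need a separate look. Here C7-C2 at the transition state of the loss of more substituted bridge path, 2.47 Å, is longer than C9-C8, 1.92 Å. C9-C8 stands at 48% of its change in bond order at the transition state of the loss of more substituted bridge path, and C7-C2 stands at 74% of its change in bond order. At the transition state of the loss of more substituted bridge path, C9-C8 is less advanced than C7-C2. For the position of the saddle points along the two paths, the transition state is late in both paths.

Product sides next: the reaction energy in electronic energy between the separate, relaxed molecules of the two sides at ωB97M-V/def2-TZVP//B3LYP-D3(BJ)/def2-SVP in the gas phase on the loss of less substituted bridge path, 17.7 kcal/mol, is lower than that on the loss of more substituted bridge path, 21.8 kcal/mol.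

Last pair of barriers: the barrier in electronic energy above the reactant at its lowest located minimum at B3LYP-D3(BJ)/def2-SVP in the gas phase on the loss of more substituted bridge path, 31.6 kcal/mol, is lower than that on the loss of less substituted bridge path, 38.9 kcal/mol.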